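`CC(C)/[CH:4]=[S+:5]/[O-:9].C[C:8](C)=[CH:1]C(F)(F)F>>CC(C)[C@H:4]1[S:5][O:9][C@H:1](C(F)(F)F)[C:8]1(C)C`

`CC(C)/[CH:4]=[S+:5]/[O-:9].C[C:8](C)=[CH:1]C=O>>CC(C)[C@@H:4]1[S:5][O:9][C@@H:1](C=O)[C:8]1(C)C`

The two reactions shown share their class: either one, taken from left to right as drawn, is a 1,3-dipolar cycloaddition of a sulfine (a thiocarbonyl oxide) to an alkene.

One group is swapped between the two structures: the trifluoromethyl member has a trifluoromethyl group on C1, and the formyl member has a formyl group there. The left-hand side of each reaction holds two molecules. One is the same sulfine in both members, with an isopropyl group on C4, a double bond between C4 and S5, and O9 on S5; S5 is drawn with a plus charge and O9 with a minus charge. The other is the alkene, whose double bond joins C1 to C8, and C8 carries two methyl groups. The right-hand side of each reaction holds one molecule, a ring of five atoms running C4, S5, O9, C1, C8 and back to C4, with no formal charges. Two new bonds appear in that ring: C4-C8 forms and O9-C1 forms. C4-S5 drops to a single bond, and C8-C1 drops to a single bond. On the left-hand side the swapped group stands directly on C1, an alkene carbon. On the right-hand side it stands on that same atom, now a ring carbon bonded to O9.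

The four reaction energies are electronic energies, computed for the gas phase; structures are not part of the comparison: reactants and products are those optimised at B3LYP-D3(BJ)/def2-SVP for both levels; one definition serves both members: right-hand side less left-hand side, taken between the separate, relaxed molecules of the two sides; lower means further towards the negative; at 1.0 kcal/mol or less apart, two reaction energies are too close to call.

At B3LYP-D3(BJ)/def2-SVP the reaction energy of the trifluoromethyl member is -39.7 kcal/mol and that of the formyl member -35.6 kcal/mol; the difference comes to 4.1 kcal/mol, and the lower value belongs to the trifluoromethyl member.

For the reaction energy at ωB97M-V/def2-TZVP the calculation returns -30.6 kcal/mol for the trifluoromethyl member and -29.3 kcal/mol for the formyl member: the trifluoromethyl member is lower in reaction energy by 1.3 kcal/mol.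

The formyl member's reaction energy less the trifluoromethyl member's equals the energy of an exchange on paper, in which the formyl member's reaction runs forwards and the trifluoromethyl member's backwards.

Between B3LYP-D3(BJ)/def2-SVP and ωB97M-V/def2-TZVP the shifts in reaction energy are +9.1 kcal/mol for the trifluoromethyl member, +6.3 kcal/mol for the formyl member: the difference goes from +4.1 kcal/mol to +1.3 kcal/mol, a change of 2.8 kcal/mol.

Within the class (480 counted pairs from 376 reactions), by size, reaction energies shift by 8.2 kcal/mol in the median and differences change by 0.8 kcal/mol; eight in ten differences change by no more than 1.7 kcal/mol; a lower member is named at B3LYP-D3(BJ)/def2-SVP in 374 pairs; at ωB97M-V/def2-TZVP that member stays lower in 318, gives way in 3, and the call is too close in 53; this pair is part of that count.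

If a further pair from the class is to be judged, no correction is applied: the difference at B3LYP-D3(BJ)/def2-SVP is taken over at ωB97M-V/def2-TZVP, and eight times out of ten that misses by 1.7 kcal/mol or less; the ranking is kept in 318 of 374 ranked pairs; single reaction energies are shifted at least twice as much, 8.2 kcal/mol against 0.8 kcal/mol in the median; what is measured is the change of level, not the error of either level.

Carried over unchanged, this pair's difference would be off by 2.8 kcal/mol, outside the 1.7 kcal/mol allowed; at B3LYP-D3(BJ)/def2-SVP as at ωB97M-V/def2-TZVP, the lower reaction energy belongs to the trifluoromethyl member.

How often such an estimate holds was counted on some computed cases of the class; for further cases it may hold less often.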